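I start at the reactant end, with both molecules as drawn on the left. Here is the reaction: `O=[C:1]=[C:3](F)F.N#CC[C:4]#[C:5]C(F)(F)F>>N#CC[C:4]1=[C:5](C(F)(F)F)[C:1](=O)[C:3]1(F)F`. The step drawn here, read from left to right, is a [2+2] cycloaddition of a ketene with an alkyne to a cyclobutenone.

I take the ketene `O=[C:1]=[C:3](F)F`. C1 carries the oxygen by a double bond. C1 is joined to C3 by a second double bond. C3 carries two fluorines.

Now the alkyne `N#CC[C:4]#[C:5]C(F)(F)F`. C4 and C5 share a triple bond. C4 carries a methylene group, and that methylene carries the cyano group. C5 carries the trifluoromethyl group.

I turn to the right side of the arrow. The drawn product holds a four-membered ring. Its atoms are C1, C3, C4 and C5. So two bonds must form: C3-C4 and C1-C5. C3 gets its new bond to C4. C1 gets its new bond to C5. C1-C3 drops to a single bond. C4-C5 is drawn double in the product. C1 keeps its oxygen, and C3 keeps both fluorines. The cyano group stays outside the ring, on its methylene at C4. The trifluoromethyl group stays on C5. That is the map, and I commit to it. Each new bond joins one end of the ketene to one end of the alkyne. I have four atoms to watch.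

Now the path. Where does the transition state lie? The transition state comes at 15% of the stretch of the path in which the bonds change. The path runs in two stages through a single transition state, with no minimum between them. The bond orders are of Wiberg's kind, in the IAO basis. How far have the two forming bonds come there? At the transition state the two forming bonds stand, on average, at 22% of their change in bond order; under 40% counts as early and over 60% as late, so it is early; the per cent of the stretch measures something else, the place on the way. Which of them has come further? At the transition state, C1-C5 is further along than C3-C4.

Now I want the height of that saddle point. Here the level is B3LYP-D3(BJ)/def2-SVP in the gas phase, energies are told in electronic energy and a barrier is measured from the complex of the two partners, save where something else is named. How high does the climb go? The calculation finds a barrier that comes to 12.4 kcal/mol in electronic energy above the complex of the two partners at B3LYP-D3(BJ)/def2-SVP in the gas phase. Beside it stands a barrier that comes to 16.4 kcal/mol in electronic energy above the complex of the two partners at ωB97M-V/def2-TZVP//B3LYP-D3(BJ)/def2-SVP in the gas phase.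

I go on to the whole course of the two forming bonds. Do C3-C4 and C1-C5 change together or one after the other? Along the path C3-C4 lags behind C1-C5. C1-C5 reaches half of its change at 19% of the stretch of the path in which the bonds change. C3-C4 reaches half of its change at 61% of that stretch.

Now I look at C3-C4 and C1-C5. Once 50% of the stretch of the path in which the bonds change lies behind, the electronic energy at B3LYP-D3(BJ)/def2-SVP in the gas phase has come to 3.0 kcal/mol above the complex of the two partners; C3-C4 measures 2.46 Å (bond order 0.36), C1-C5 measures 1.55 Å (0.81). The same two bonds once more, C3-C4 and C1-C5. Once 99% of that stretch lies behind, the energy has come to -34.9 kcal/mol; C3-C4 measures 1.65 Å (bond order 0.88), C1-C5 measures 1.49 Å (0.96). At 99% of that stretch the path is not yet at its end: the energy there lies 33.5 kcal/mol above the minimum at the product end of the path. The step as a whole carries a -68.4 kcal/mol reaction energy in electronic energy between the minima at the two ends of the path at B3LYP-D3(BJ)/def2-SVP in the gas phase.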